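What actually happens to the carbon chain when this sulfur compound rearranges?

Let us pin that down with one question: at the top of the path, how far has the molecule travelled from one drawn structure to the other? Here is the step as drawn: `O=[N+]([O-])c1cccc(C[S:3][O:4][CH2:9][C:2]#[CH:1])c1>>O=[N+]([O-])c1cccc(C[S@:3]([CH:1]=[C:2]=[CH2:9])=[O:4])c1`.

As drawn, from left to right, this step is a [2,3]-sigmatropic rearrangement of a propargylic sulfenate to an allenyl sulfoxide.

On the left, S3 carries a methylene joined to a benzene ring, and a nitro group stands meta to that methylene. S3 is also singly bonded to O4, O4 to the methylene carbon C9, and C9 to C2, which is triply bonded to C1, the alkyne carbon bearing a hydrogen. On the right, S3 is bonded to C1 and doubly bonded to O4, while C1, C2 and C9 make up an allene chain. So C1-S3 forms and C9-O4 breaks. The right-hand structure also draws C1-C2, C2-C9 and O4-S3 as double bonds.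

This leaves three questions. How long are the two reacting bonds at the transition state? How far has each come? What happens to the charges on sulfur and oxygen?

S3, O4, C9, C2 and C1 form a ring of five atoms at the transition state. The optimised structure has lengths of 2.38 Å for C1-S3 and 1.88 Å for C9-O4 at the transition state. For scale, the left-hand structure has C9-O4 at 1.44 Å at the reactant end of the path, and the right-hand structure has C1-S3 at 1.83 Å at the product end of the path.

Progress is best followed through bond orders and charges, and the charges are IAO charges and the bond orders are of Wiberg's kind, in the IAO basis, at B3LYP-D3(BJ)/def2-SVP. C1-S3 stands at 42% of its change in bond order at the transition state, and C9-O4 stands at 48% of its change in bond order. The two forming and breaking bonds have made 45% of their change in bond order on average. The chain between them takes part as well, with a C1-C2 bond order of 2.41 and a C2-C9 bond order of 1.39.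

Now look at the atoms that end up doubly bonded. Sulfur enters as S3 with a charge of 0.35 e at the reactant end of the path and appears next as S3 with a charge of 0.63 e at the transition state. Its oxygen partner enters as O4 with a charge of -0.50 e at the reactant end of the path and appears next as O4 with a charge of -0.64 e at the transition state.

Where does this place the saddle point between the two ends? The transition state is central. Is there an intermediate along the way? The path runs in one stage.

How high is the climb, then? For the energies, barriers are counted from the minimum at the reactant end of the path; unless something else is named they are given in electronic energy, in the gas phase, at B3LYP-D3(BJ)/def2-TZVP//B3LYP-D3(BJ)/def2-SVP. The calculation finds a 16.3 kcal/mol barrier in electronic energy above the minimum at the reactant end of the path at B3LYP-D3(BJ)/def2-TZVP//B3LYP-D3(BJ)/def2-SVP in the gas phase.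

And where does the step end? It closes with a -10.4 kcal/mol reaction energy in electronic energy between the minima at the two ends of the path at B3LYP-D3(BJ)/def2-TZVP//B3LYP-D3(BJ)/def2-SVP in the gas phase.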